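Look first at what hangs on the reacting atoms. The azide `Fc1ccc([N:5]=[N+:7]=[N-:2])cc1` carries its fluorophenyl ring on N5, N7 sits in the middle of the chain, and N2 at the open end carries no group. The alkyne `CCO[C:4]#[CH:6]` has an ethoxy group on C4 and a plain hydrogen on C6. The two ends of the triple bond differ, and so do the two ends of the azide, which means that one pair of bottles offers two ring products.

Two bonds form on each path. The substituted carbon at terminal nitrogen path forms N5-C6 and N2-C4, as drawn in `Fc1ccc([N:5]=[N+:7]=[N-:2])cc1.CCO[C:4]#[CH:6]>>CCO[c:4]1[n:2][n:7][n:5](-c2ccc(F)cc2)[cH:6]1`. Its product is `CCO[c:4]1[cH:6][n:5](-c2ccc(F)cc2)[n:7][n:2]1`, where C6 stands in the ring between the ethoxy-bearing C4 and the aryl-bearing N5. The substituted carbon at substituted nitrogen path forms N5-C4 and N2-C6, as drawn in `Fc1ccc([N:5]=[N+:7]=[N-:2])cc1.CCO[C:4]#[CH:6]>>CCO[c:4]1[n:5](-c2ccc(F)cc2)[n:7][n:2][cH:6]1`. Its product is `CCO[c:4]1[cH:6][n:2][n:7][n:5]1-c1ccc(F)cc1`, where the ethoxy group and the aryl ring sit on neighbouring ring atoms. Each product is a ring of five atoms: N5, N7, N2, C4 and C6. N7 takes no new bond on either path and stays between N5 and N2. The ethoxy group stays on C4, the fluorophenyl ring stays on N5, and C6 keeps its hydrogen.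

The forecaster reasoned that the ethoxy group would push electron density through the triple bond onto C6. That would make C6 the nucleophilic end of the alkyne and leave C4 as the carbon that would carry positive charge. The forecaster judged that N2 of the azide would accept electrons and that N5 would give them. It reasoned that the fluorine would not reverse these roles. The best match should then pair C6 with N2 and C4 with N5. The forecaster argued that the rival pairing would fight the charge distribution. The forecaster expected that the path forming N2-C6 and N5-C4 would have the lower barrier, and the forecaster guessed a size for that gap.

The setting, unless another is named: electronic energy, ωB97M-V/def2-TZVP//B3LYP-D3(BJ)/def2-SVP, the gas phase, with a barrier measured from the separated molecules. The blind forecast that the substituted carbon at substituted nitrogen path would have the lower barrier holds: the barrier in electronic energy above the separated molecules at ωB97M-V/def2-TZVP//B3LYP-D3(BJ)/def2-SVP in the gas phase on the substituted carbon at terminal nitrogen path, 22.6 kcal/mol, is higher than that on the substituted carbon at substituted nitrogen path, 18.5 kcal/mol. On the size of the gap, the blind forecast of 4.0 kcal/mol for the gap by which the substituted carbon at substituted nitrogen path would lie below the other, both barriers taken in electronic energy above the separated molecules at ωB97M-V/def2-TZVP//B3LYP-D3(BJ)/def2-SVP in the gas phase, came out 0.1 kcal/mol too small, which counts as a hit.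

Now to the two saddle points, where a chemist wants to see how the new bonds stand. N5-C6 at the transition state of the substituted carbon at terminal nitrogen path, 2.20 Å, is shorter than N2-C4, 2.27 Å. The bond orders are of Wiberg's kind, in the IAO basis, at B3LYP-D3(BJ)/def2-SVP. How far has each bond come on that route? N5-C6 stands at 22% of its change in bond order at the transition state of the substituted carbon at terminal nitrogen path, and N2-C4 stands at 20% of its change in bond order. At the transition state of the substituted carbon at terminal nitrogen path, N5-C6 and N2-C4 are about equally far along.

The other route gets the same two checks. N5-C4 at the transition state of the substituted carbon at substituted nitrogen path, 2.19 Å, and N2-C6, 2.19 Å, are about the same. And the bond orders there? N5-C4 stands at 20% of its change in bond order at the transition state of the substituted carbon at substituted nitrogen path, and N2-C6 stands at 22% of its change in bond order. N2-C6 and N5-C4 are about equally far along at the transition state of the substituted carbon at substituted nitrogen path.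

Where on the road from starting materials to ring do these saddle points stand? The transition state is early in both paths.

Now the energies of the two saddle points, set against each other. The barrier in electronic energy above the separated molecules at ωB97M-V/def2-TZVP//B3LYP-D3(BJ)/def2-SVP in the gas phase of the substituted carbon at terminal nitrogen path lies 4.1 kcal/mol above that of the substituted carbon at substituted nitrogen path. The substituted carbon at substituted nitrogen path is favoured over the substituted carbon at terminal nitrogen path, of the paths computed.

The two ring products can be set side by side as well. The reaction energy in electronic energy between the separate, relaxed molecules of the two sides at ωB97M-V/def2-TZVP//B3LYP-D3(BJ)/def2-SVP in the gas phase on the substituted carbon at substituted nitrogen path, -78.1 kcal/mol, is higher than that on the substituted carbon at terminal nitrogen path, -79.4 kcal/mol.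

The method used for the geometries gives its own pair of barriers. The barrier in electronic energy above the separated molecules at B3LYP-D3(BJ)/def2-SVP in the gas phase on the substituted carbon at terminal nitrogen path, 15.6 kcal/mol, is higher than that on the substituted carbon at substituted nitrogen path, 12.6 kcal/mol.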